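As drawn, `c1ccc(O/[CH:3]=[CH:1]\[O:5][CH2:2][CH:4]=[CH2:9])cc1` is a chain in which O5 links the methylene carbon C2 of an allyl group to the vinyl carbon C1. The other vinyl carbon, C3, carries a phenoxy group, and the two oxygen substituents stand on the same side of the double bond. In `c1ccc(O[C@@H:3]([CH2:9][CH:4]=[CH2:2])[CH:1]=[O:5])cc1` the phenoxy-bearing carbon C3 is saturated and sits next to an aldehyde group.

Which bonds must change? C3-C9 forms and O5-C2 breaks. C1-O5 rises to a double bond, as does C2-C4. C3-C1 drops to a single bond, and so does C4-C9. At the saddle point the reacting atoms make a ring of six atoms in a chair shape.

How high would one put the climb from the structures alone? The forecaster reasoned that the phenoxy oxygen on C3 should steady positive character growing at that end of the vinyl unit while the allyl oxygen bond stretches, but it probably mistook the polarity, since in such a rearrangement the vinyloxy part usually turns enolate-like and the positive character grows on the allyl group. It thought that the cis arrangement would push the phenoxy group into a pseudoaxial place in the chair, which it expected to cost something. The forecaster judged that the first effect would outweigh the second, so that the barrier should lie somewhat below that of a plain allyl vinyl ether.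

And the energy released? The forecaster argued that trading a carbon-oxygen single bond and a carbon-carbon double bond for a carbon-carbon single bond and a carbonyl group should pay well. It thought that the phenoxy group beside the aldehyde would take away next to nothing.

A convention comes before any number: what follows is electronic energy at ωB97M-V/def2-TZVP on geometries from B3LYP-D3(BJ)/def2-SVP in the gas phase wherever nothing else is named, with each barrier counted from the reactant at its lowest located minimum. The calculation finds a barrier of 32.7 kcal/mol in electronic energy above the reactant at its lowest located minimum at ωB97M-V/def2-TZVP//B3LYP-D3(BJ)/def2-SVP in the gas phase. On the height of the saddle point, the blind forecast of 27.0 kcal/mol for the barrier in electronic energy above the reactant at its lowest located minimum at ωB97M-V/def2-TZVP//B3LYP-D3(BJ)/def2-SVP in the gas phase came out 5.7 kcal/mol too low. The blind forecast of -20.0 kcal/mol for the reaction energy in electronic energy between the separate, relaxed molecules of the two sides at ωB97M-V/def2-TZVP//B3LYP-D3(BJ)/def2-SVP in the gas phase came out 0.7 kcal/mol too high, which counts as a hit.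

What does the same saddle point give in other kinds of energy? With the vibrational ground level counted in, going from electronic energy to electronic energy with zero-point energy at B3LYP-D3(BJ)/def2-SVP in the gas phase lowers the barrier, counted from the reactant at its lowest located minimum, by 1.4 kcal/mol. The enthalpy of activation is the difference in heat content between saddle point and reactant, thermal terms included. For this step, going from electronic energy to enthalpy at B3LYP-D3(BJ)/def2-SVP in the gas phase lowers the barrier, counted from the reactant at its lowest located minimum, by 1.9 kcal/mol. In harmonic free energy the result is a barrier of 32.9 kcal/mol in free energy (harmonic, 1 atm) above the reactant at its lowest located minimum at ωB97M-V/def2-TZVP//B3LYP-D3(BJ)/def2-SVP in the gas phase. Treating the low modes after Grimme yields a barrier of 32.3 kcal/mol in free energy (low modes after Grimme, 1 atm) above the reactant at its lowest located minimum at ωB97M-V/def2-TZVP//B3LYP-D3(BJ)/def2-SVP in the gas phase, and at the other standard state one has a barrier of 32.3 kcal/mol in free energy (low modes after Grimme, 1 M) above the reactant at its lowest located minimum at ωB97M-V/def2-TZVP//B3LYP-D3(BJ)/def2-SVP in the gas phase.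

What do other levels say on the same geometries? Side by side, with the saddle point and the minima on both sides kept as optimised at B3LYP-D3(BJ)/def2-SVP, the barrier in electronic energy above the reactant at its lowest located minimum in the gas phase comes to 25.7 kcal/mol at B3LYP-D3(BJ)/def2-SVP, 32.6 kcal/mol at M06-2X/6-311+G(d,p), 28.5 kcal/mol at PBE0-D3(BJ)/def2-TZVP, 32.9 kcal/mol at ωB97X-D/def2-TZVP and 32.7 kcal/mol at ωB97M-V/def2-TZVP.

What does a surrounding medium do? For acetonitrile, going from the gas phase to the SMD (solvation model based on density) continuum model of acetonitrile at B3LYP-D3(BJ)/def2-SVP, in electronic energy, lowers the barrier, counted from the reactant at its lowest located minimum, by 1.2 kcal/mol. For toluene, going from the gas phase to the SMD (solvation model based on density) continuum model of toluene at B3LYP-D3(BJ)/def2-SVP, in electronic energy, moves the barrier, counted from the reactant at its lowest located minimum, by 0.6 kcal/mol, which counts as about the same.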